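`C[C@:6]1([CH:2]=O)[CH:1]=[CH:8][CH:7]=[C:3]1c1ccc(Cl)cc1`

Let me read the drawing. C6 is a ring carbon with four carbon neighbours: a methyl group, the formyl carbon C2, and the ring atoms C1 and C3. C3 sits right next to it and carries the chlorophenyl group. The ring has five atoms, and C6 is its one saturated carbon. Here is the step as drawn: `C[C@:6]1([CH:2]=O)[CH:1]=[CH:8][CH:7]=[C:3]1c1ccc(Cl)cc1>>C[C:6]1=[CH:1][CH:8]=[CH:7][C@@:3]1(c1ccc(Cl)cc1)[CH:2]=O`. As drawn, from left to right, this step is a [1,5]-sigmatropic shift of an acyl group around a cyclopentadiene ring.

So C2 leaves C6 and moves to C3. C2-C3 forms and C2-C6 breaks. I read the rest of the ring off the two drawings. C6-C1 rises to a double bond, and so does C7-C8. C3-C7 drops to a single bond, and so does C8-C1. C3 ends up saturated, with the chlorophenyl group and the formyl group on it, and the methyl group on C6 now stands on the diene.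

What would one expect from the structures alone? The forecaster reasoned that the carbonyl pi system and the oxygen lone pairs could interact with the ring pi system in a bridging transition state. That should make the formyl group an easy group to move. The forecaster argued that the chlorophenyl group would give up its conjugation with the ring diene, and that this would raise the barrier. The forecaster judged the height of the barrier from these two effects. The forecaster pictured C2 bridging C6 and C3 in a single transition state, with no intermediate. The breaking of C2-C6 and the forming of C2-C3 should advance together. The path should run in one stage, and the transition state should be central.

Now I walk the path. The level is B3LYP-D3(BJ)/def2-SVP in the gas phase and the energies are given in electronic energy, unless something else is named; a barrier is counted from the minimum at the reactant end of the path. Bond orders are Wiberg bond orders in the IAO basis. I watch C2, between C3 and C6. 50% into the stretch of the path in which the bonds change, the electronic energy at B3LYP-D3(BJ)/def2-SVP in the gas phase stands at 17.0 kcal/mol above the minimum at the reactant end of the path; C2-C3 is 1.91 Å long (bond order 0.42), C2-C6 is 1.91 Å long (0.42). Where does the transition state lie? The transition state lies at 51% of the stretch of the path in which the bonds change. The blind forecast that the transition state would be central holds: judged by how far the bond changes have come, the transition state is central.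

How high is it? The climb comes out as a 17.0 kcal/mol barrier in electronic energy above the minimum at the reactant end of the path at B3LYP-D3(BJ)/def2-SVP in the gas phase. Right beside it stands a 17.0 kcal/mol barrier in electronic energy above the minimum at the reactant end of the path at ωB97M-V/def2-TZVP//B3LYP-D3(BJ)/def2-SVP in the gas phase. On the height, the blind forecast of 21.0 kcal/mol for the barrier in electronic energy above the minimum at the reactant end of the path at B3LYP-D3(BJ)/def2-SVP in the gas phase came out 4.0 kcal/mol too high.

Now the shape of the path. The blind forecast that the path would run in one stage holds: along the path the bonds change in one stage. As for the sequence of C2-C6 and C2-C3, the forecast that the two bonds would change together along the path is left without a verdict here.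

I go on along the path and check C2-C3 and C2-C6 once more. 99% into the stretch of the path in which the bonds change, the electronic energy at B3LYP-D3(BJ)/def2-SVP in the gas phase stands at 6.9 kcal/mol above the minimum at the reactant end of the path; C2-C3 is 1.58 Å long (bond order 0.85), C2-C6 is 2.26 Å long (0.09). At 99% of that stretch the path is not yet at its end: the energy there lies 2.0 kcal/mol above the minimum at the product end of the path. The calculation gives a reaction energy of 4.9 kcal/mol in electronic energy between the minima at the two ends of the path at B3LYP-D3(BJ)/def2-SVP in the gas phase.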